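`C[CH:8]=[CH2:9].[H]/N=[C:6](\N)[N:7](N)N`

In both channels the bonds change inside a ring of four atoms, and two of the four belong to the same bond of the same molecule: C6 and N7 of `[H]/N=[C:6](\N)[N:7](N)N`. C6 is the carbon that bears the imine nitrogen and an amino group; N7 is the nitrogen next to it, which bears two amino groups of its own. The other partner is propene, `C=CC`. The fork lies in which two atoms of propene complete the ring.

What does channel 1 do? Written out it is `C[CH:8]=[CH2:9].[H]/N=[C:6](\N)[N:7](N)N>>[H]/N=[C:6](/N)[CH2:9][CH:8](C)[N:7](N)N`. The ring is C6, N7, C8 and C9, where C8 and C9 are the two alkene carbons. C9-C6 forms, C8-N7 forms and N7-C6 breaks, while C8-C9 drops to a single bond. The two halves of the guanidine thus add to the two alkene carbons, and the product is one molecule, `[H]/N=C(/N)CC(C)N(N)N`.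

What does channel 2 do? It reads `C=[CH:8]C.[H]/N=[C:6](\N)[N:7](N)N>>[H]/N=[C:6](\N)[C:8](=C)C.N[NH:7]N`. Here the ring is C6, N7, C8 and H8, with H8 the hydrogen on the inner alkene carbon C8. C8-C6 forms, H8-N7 forms, C8-H8 breaks and N7-C6 breaks. The double bond of propene stays as drawn, and two molecules result, `[H]/N=C(\N)C(=C)C` and `NNN`.

Three things are open. How far has each bond come at each saddle point? How high does each saddle point stand? Where do the two product sides stand?

For the bonds one convention is needed: charges are IAO charges and bond orders are Wiberg bond orders in the IAO basis, at B3LYP-D3(BJ)/def2-SVP on the data set's geometries.

How far have the bonds of channel 1 come? In the calculation, C9-C6 has made 61% of its change in bond order at the transition state of channel 1, and C8-N7 has made 40% of its change in bond order. For the bond that breaks, N7-C6 has made 35% of its change in bond order. Set side by side: at the transition state of channel 1, C9-C6 is further along than C8-N7, and at the transition state of channel 1, C8-N7 and N7-C6 are about equally far along.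

How is the charge spread over that ring? The saddle point shows a charge of 0.35 e on C6 at the transition state of channel 1 and a charge of -0.34 e on C9. The other two ring atoms carry a charge of -0.06 e on N7 and a charge of 0.06 e on C8.

How far have the bonds of channel 2 come? On the two bonds to the hydrogen: C8-H8 has made 82% of its change in bond order at the transition state of channel 2, and H8-N7 has made 74% of its change in bond order. On the two bonds to C6: C8-C6 has made 21% of its change in bond order, and N7-C6 has made 26% of its change in bond order. Comparing the hydrogen's bonds with the new carbon-carbon bond, at the transition state of channel 2, C8-H8 is further along than C8-C6, and at the transition state of channel 2, H8-N7 is further along than C8-C6. For the pair at C6, N7-C6 and C8-C6 are about equally far along at the transition state of channel 2.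

And the charges in this ring? The computed structure has a charge of -0.33 e on C8 at the transition state of channel 2 and a charge of 0.28 e on H8. Beside them stand a charge of 0.08 e on N7 and a charge of 0.32 e on C6.

Where does each saddle point lie between its two sides? By the bond orders, the transition state is central in both channels.

Now the energies, and with them one more convention: energies are given in electronic energy at B3LYP-D3/TZVP in the gas phase, unless something else is named, and a barrier is counted from the separate reactants, each as the data set optimised it on its own. The energies are the RGD1 data set's own, at B3LYP-D3/TZVP; the set assigned each saddle point to its reaction with a trained classifier and reports no path followed from any of them at a DFT level; bond orders and charges are ours, at B3LYP-D3(BJ)/def2-SVP on the data set's geometries.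

How high are the two barriers? The computed answer is that from channel 1 to channel 2 the barrier in electronic energy at B3LYP-D3/TZVP in the gas phase (above the separate reactants, each as the data set optimised it on its own) goes up by 9.5 kcal/mol, from 65.3 kcal/mol to 74.8 kcal/mol.

Which channel does that point to? Channel 1 has the lower barrier of the two channels told here.

And the product sides? Here the reaction energy in electronic energy at B3LYP-D3/TZVP in the gas phase (between the molecules of the two sides, each as the data set optimised it on its own) on channel 2, 4.7 kcal/mol, is higher than that on channel 1, -14.9 kcal/mol.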